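`C[S@@:2]([CH2:7][CH3:1])=[N:4]S(=O)(=O)c1ccc(Br)cc1`

On sulfur S2 of the reactant stand a methyl group, an ethyl group and a double bond to N4, and N4 carries a sulfonyl group whose sulfur is bonded to a benzene ring with bromine in the para position. The reaction as drawn is `C[S@@:2]([CH2:7][CH3:1])=[N:4]S(=O)(=O)c1ccc(Br)cc1>>[CH2:1]=[CH2:7].C[S:2][NH:4]S(=O)(=O)c1ccc(Br)cc1`. The step drawn here, read from left to right, is a syn elimination of a sulfilimine over five centres, the nitrogen taking the beta hydrogen, giving an alkene and a sulfenamide. Within the ethyl group, C7 is the methylene carbon attached to S2, and C1 is the terminal carbon, which holds three hydrogens, among them H1. S2 is drawn as a stereocentre with a defined configuration. N4 bears no hydrogen in the reactant: its neighbours are S2 and the sulfonyl sulfur. Read along the bonds of the reactant, the chain of reacting atoms runs H1, C1, C7, S2, N4, and its two ends are unbonded to each other as drawn. Two bonds break in this step, H1-C1 and C7-S2, and one forms, H1-N4. One molecule gives two: ethene `[CH2:1]=[CH2:7]`, in which C1-C7 rises to a double bond, and the sulfenamide `C[S:2][NH:4]S(=O)(=O)c1ccc(Br)cc1`, in which S2 now bears the methyl group and a single bond to N4, and N4 now bears the former H1 beside the sulfonyl group. In this class one molecule passes through the saddle point; its barriers here are measured from the reactant at its lowest located minimum, at B3LYP-D3(BJ)/def2-SVP, gas phase, on that level's own geometries and harmonic frequencies. At absolute zero the vibrations still hold energy, the zero-point energy; its change up to the saddle point corrects the electronic barrier. This step's barrier goes from 23.1 kcal/mol in electronic energy to 19.5 kcal/mol with zero-point energy: by -3.6 kcal/mol. -3.7 kcal/mol is the median correction over 95 of the class's steps, and -3.9 kcal/mol to -3.5 kcal/mol holds four in five of them; the step told here lies inside that range. The class's lesson for a further step: electronic barrier less 3.7 kcal/mol for the barrier with zero-point energy; a margin of 0.2 kcal/mol covered at least four in five counted steps. What the median correction gives here, 19.4 kcal/mol, misses the computed 19.5 kcal/mol by 0.1 kcal/mol: inside the margin. With the geometries unchanged, a better level, ωB97M-V/def2-TZVP, gives this step an electronic barrier of 35.5 kcal/mol.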